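The azide `Fc1c(F)c(F)c([N:5]=[N+:8]=[N-:4])c(F)c1F` carries a pentafluorophenyl ring on N5, and N8 and N4 complete its chain of three nitrogens, with N4 at the free end. In the partner `COC(=O)[C:3]#[N:2]`, C3 carries the ester group, and N2 is the end atom of the cyano group. The reaction as drawn is `Fc1c(F)c(F)c([N:5]=[N+:8]=[N-:4])c(F)c1F.COC(=O)[C:3]#[N:2]>>COC(=O)[c:3]1[n:5](-c2c(F)c(F)c(F)c(F)c2F)[n:8][n:4][n:2]1`.

The step drawn here, read from left to right, is a 1,3-dipolar cycloaddition of an organic azide to a cyano group.

Two bonds form, N5-C3 and N4-N2. The product holds a five-membered ring of one carbon and four nitrogens, with the pentafluorophenyl ring on one nitrogen and the ester group on the carbon.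

The saddle point and the minima on both sides were optimised at B3LYP-D3(BJ)/def2-SVP. Every other level here is a single point on those structures. How high is the barrier at the level of the geometry, what do the single points give, and how far does each stand from that first value?

Start with the level of the geometry. Energies are given in electronic energy at B3LYP-D3(BJ)/def2-SVP in the gas phase and a barrier is counted from the separated molecules, unless something else is named. For the passage to the ring, the calculation arrives at a 15.4 kcal/mol barrier in electronic energy above the separated molecules at B3LYP-D3(BJ)/def2-SVP in the gas phase.

What does a single point give when the basis set of the geometry stays and the density functional is exchanged? That calculation yields an 18.8 kcal/mol barrier in electronic energy above the separated molecules at ωB97X-D/def2-SVP//B3LYP-D3(BJ)/def2-SVP in the gas phase.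

And when functional and basis set are both exchanged? This second single point comes to an 18.4 kcal/mol barrier in electronic energy above the separated molecules at PBE0-D3(BJ)/def2-TZVP//B3LYP-D3(BJ)/def2-SVP in the gas phase.

Now the energy between the two sides of the step. At the level of the geometry, the step has a reaction energy of -32.3 kcal/mol in electronic energy between the separate, relaxed molecules of the two sides at B3LYP-D3(BJ)/def2-SVP in the gas phase. The single point that keeps the basis set has a reaction energy of -38.9 kcal/mol in electronic energy between the separate, relaxed molecules of the two sides at ωB97X-D/def2-SVP//B3LYP-D3(BJ)/def2-SVP in the gas phase. The single point with both exchanged has a reaction energy of -37.1 kcal/mol in electronic energy between the separate, relaxed molecules of the two sides at PBE0-D3(BJ)/def2-TZVP//B3LYP-D3(BJ)/def2-SVP in the gas phase.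

How far does each single point stand from the level of the geometry at the saddle point? For the one that keeps the basis set, in electronic energy in the gas phase, the change from B3LYP-D3(BJ)/def2-SVP to ωB97X-D/def2-SVP//B3LYP-D3(BJ)/def2-SVP raises the barrier, counted from the separated molecules, by 3.4 kcal/mol. For the one with both exchanged, in electronic energy in the gas phase, the change from B3LYP-D3(BJ)/def2-SVP to PBE0-D3(BJ)/def2-TZVP//B3LYP-D3(BJ)/def2-SVP raises the barrier, counted from the separated molecules, by 3.0 kcal/mol.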